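`O=[C:3]=[C:9](Cl)Cl.C1COC([CH:1]=[O:5])O1`

What has to happen to the bonds among C1, O5, C3 and C9 in `O=[C:3]=[C:9](Cl)Cl.C1COC([CH:1]=[O:5])O1>>O=[C:3]1[C:9](Cl)(Cl)[C@H:1](C2OCCO2)[O:5]1`?

The step drawn here, read from left to right, is a [2+2] cycloaddition of a ketene with a carbonyl compound to a beta-lactone.

C9-C1 forms and C3-O5 forms; these are the two new bonds of the product side. The other two changes concern bond order alone: C9-C3 drops to a single bond, and C1-O5 drops to a single bond. Two molecules stand on the left. One is dichloroketene, `O=[C:3]=[C:9](Cl)Cl`. In it, C3 is doubly bonded to C9 and to a terminal oxygen, and C9 carries two chlorine atoms and no hydrogen. The other is an aldehyde, `[O:5]=[CH:1]C1OCCO1`. Its formyl carbon C1 is doubly bonded to O5 and carries one hydrogen and a dioxolane ring, attached through the ring carbon bonded to both ring oxygens. That ring is five-membered, and two methylene carbons complete it. One molecule stands on the right, `O=[C:3]1[O:5][C@@H:1](C2OCCO2)[C:9]1(Cl)Cl`. Its four-membered ring consists of C3, C9, C1 and O5. C3 is now the lactone carbonyl carbon, C9 is a ring carbon with two chlorine atoms, and C1 is a stereocentre, drawn with one configuration, bearing the hydrogen and the dioxolane ring.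

Each reaction energy is taken between the separate, relaxed molecules of the two sides; electronic energies in the gas phase are used throughout; one set of geometries, optimised at B3LYP-D3(BJ)/def2-SVP, serves both levels.

For this step the calculation gives a reaction energy of -43.6 kcal/mol at M06-2X/def2-TZVP and of -45.5 kcal/mol at ωB97M-V/def2-TZVP, a shift of -1.9 kcal/mol.

For this class (383 counted steps), the median shift is -1.7 kcal/mol, with eight of ten between -2.2 kcal/mol and -1.2 kcal/mol; among those counted, this step lies inside that span.

For a further step in this class, its reaction energy at M06-2X/def2-TZVP less 1.7 kcal/mol stands for the one at ωB97M-V/def2-TZVP, give or take 0.5 kcal/mol, that span's farthest reach from its median; that margin is on the change of level alone.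

Worked on this step, -43.6 kcal/mol less 1.7 kcal/mol makes -45.3 kcal/mol, where ωB97M-V/def2-TZVP gives -45.5 kcal/mol; the two values lie 0.2 kcal/mol apart, inside the margin.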